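Read off the drawing of `C/[N:5]=[CH:6]/C.C[O:3][CH3:2]>>C[N:5]([C@@H:6](C)[O:3]C)[CH3:2]`: the imine nitrogen N5 carries one methyl group, its partner C6 carries a methyl group and a hydrogen, and the ether oxygen O3 sits between two methyl groups, one of which is C2. The steps of one class all share one pattern of changing bonds between the same elements; in this step a carbon-nitrogen bond forms, a carbon-oxygen bond forms, a carbon-oxygen bond breaks and a carbon-nitrogen double bond becomes a single bond; the members are steps that start from two molecules, taken from a public data set and computed anew. In the steps of one class the same bonds change and the same ones share an atom; the members have at most 10 non-hydrogen atoms. The imine is `C/[CH:6]=[N:5]/C`, drawn with its two methyl groups on opposite sides of the C6-N5 double bond; the ether is `C[O:3][CH3:2]`, with two identical methyl groups on O3. The methyl group C2 changes partners: C2-O3 breaks and C2-N5 forms. O3 keeps its other methyl group and takes up the imine carbon: O3-C6 forms, and C6-N5 drops to a single bond in the same step. At the saddle point the reacting atoms C2, O3, C6 and N5 form a ring of four atoms. The product is `C[O:3][C@H:6](C)[N:5](C)[CH3:2]`: N5 now bears two methyl groups and C6, while C6 bears a hydrogen, a methyl group, O3 and N5, four different groups, and is drawn as one configuration of a stereocentre. Gas phase, electronic energies, barriers from the separated molecules; the geometries come from B3LYP-D3(BJ)/def2-SVP. From B3LYP/def2-SVP to B3LYP-D3(BJ)/def2-SVP this step's barrier goes from 78.7 kcal/mol to 72.5 kcal/mol: by -6.2 kcal/mol. That move has a median of -5.7 kcal/mol in its class (70 steps computed alike) and runs from -7.2 kcal/mol to -4.4 kcal/mol in eight of ten: this step lies inside that span. What carries over to a next step computed alike is the barrier at B3LYP/def2-SVP plus the class's median, with an allowance of 1.5 kcal/mol, as an estimate of the barrier at B3LYP-D3(BJ)/def2-SVP: eight of ten or more of the counted steps lay inside. This step's own barriers, 78.7 kcal/mol at B3LYP/def2-SVP and 72.5 kcal/mol at B3LYP-D3(BJ)/def2-SVP, differ by 6.2 kcal/mol; the class's median added gives a sum of 73.0 kcal/mol, 0.5 kcal/mol away: within the allowance. This step is one of the 70 steps counted.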